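`C[CH:2]([O:4]N)[CH2:7][CH:6]=O`

The reactant carries an aminooxy group on C2, a methyl group on that same carbon, and an aldehyde carbon, C6, one methylene away, in the step drawn as `C[CH:2]([O:4]N)[CH2:7][CH:6]=O>>C[CH:2]=[CH2:7].N[O:4][CH:6]=O`. The steps of one class all share one pattern of changing bonds between the same elements; in this step a carbon-oxygen bond forms, a carbon-carbon bond breaks, a carbon-oxygen bond breaks and a carbon-carbon single bond becomes a double bond; the members are steps that start from one molecule, taken from two public data sets and computed anew. Membership goes by the changing bonds and by which of them share an atom, not by what else the molecule bears; the largest member has 10 non-hydrogen atoms. The chain of the reactant, `C[CH:2]([CH2:7][CH:6]=O)[O:4]N`, runs from the methyl group through C2 and the methylene carbon C7 to C6, which bears one hydrogen and a doubly bonded oxygen. C2 bears one hydrogen as well, and C7 bears two. O4 stands between C2 and the nitrogen of the amino group, singly bonded to each. The bonds C2-O4 and C7-C6 break in this one step. The new bond C6-O4 forms, joining the oxygen on C2 to the aldehyde carbon, and C2-C7 rises to a double bond. At the saddle point C2, O4, C6 and C7 make up a ring of four atoms. The two products are propene, `[CH2:7]=[CH:2]C`, with the methyl group on C2 and C7 as its methylene end, and `N[O:4][CH:6]=O`, in which O4 bears the amino group and the formyl carbon C6. Gas phase, electronic energies, barriers from the minimum at the reactant end of the path; the geometries come from B3LYP-D3(BJ)/def2-SVP. +3.7 kcal/mol: by so much this step's barrier moves from B3LYP-D3(BJ)/def2-SVP, 54.2 kcal/mol, to ωB97M-V/def2-TZVP, 57.9 kcal/mol. Of its class 343 steps are computed alike: for them that move has a median of +3.6 kcal/mol, and eight of ten lie between +0.9 kcal/mol and +6.6 kcal/mol: this step lies inside that span. Take the barrier at B3LYP-D3(BJ)/def2-SVP of a next step computed alike and add the median of its class; the barrier at ωB97M-V/def2-TZVP should lie within 3.0 kcal/mol of that: in the class itself that held for eight of ten or more of the steps. Left as it stands, this step's 54.2 kcal/mol at B3LYP-D3(BJ)/def2-SVP lies 3.7 kcal/mol from its barrier at ωB97M-V/def2-TZVP; adding the median gives 57.8 kcal/mol and leaves 0.1 kcal/mol: within the allowance. This step is itself among the 343 steps counted.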